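The question is how the bonds change, and at what energy, along the path of `CO/[CH:4]=[CH:6]/[CH:3]=[O:2].CC(C)O[CH:5]=[CH2:7]>>CO[C@@H:4]1[CH:6]=[CH:3][O:2][C@@H:5](OC(C)C)[CH2:7]1`.

A methoxy group sits on C4, and C4 is joined by a double bond to C6. C6 is bonded to C3, which carries the carbonyl oxygen O2. In the other partner an isopropoxy group sits on C5, and C5 is joined by a double bond to the terminal carbon C7. Two new bonds form, C4-C7 and O2-C5, and the drawn product is a six-membered ring holding C4, C6, C3, O2, C5 and C7. The methoxy group stays on C4 and the isopropoxy group stays on C5. C6-C3 rises to a double bond, while C4-C6, C3-O2 and C7-C5 each drop to a single bond. As drawn, from left to right, this step is a hetero-Diels-Alder reaction of a heterodiene with an alkene.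

The forecaster reasoned that the isopropoxy oxygen would push density towards C7 and let C5 bear positive character. It reasoned that the carbonyl group would make C4 the electrophilic end of the four-atom chain. C7 should reach toward C4 first, and O2 should close onto C5 afterward. The forecaster expected a path in one stage, with no intermediate between the making of C4-C7 and the closure at O2-C5. It judged that C4-C7 would be partly made and O2-C5 barely started at the transition state, and that the transition state would be central. The forecaster reasoned that the methoxy group on C4 and the lack of a catalyst would both raise the barrier.

What follows is electronic energy at B3LYP-D3(BJ)/def2-SVP in the gas phase, with each barrier counted from the complex of the two partners, wherever nothing else is named. By bond order is meant the Wiberg bond order in the IAO basis, by charge the IAO charge.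

Take C4-C7 and O2-C5 on the way up: at 25% of the stretch of the path in which the bonds change, the electronic energy at B3LYP-D3(BJ)/def2-SVP in the gas phase is 16.4 kcal/mol above the complex of the two partners, with C4-C7 at 2.25 Å (bond order 0.22), O2-C5 at 2.37 Å (0.09).

Where does the transition state lie? 43% of the stretch of the path in which the bonds change lies before the transition state.

How high is the climb to it? The calculation gives a 24.4 kcal/mol barrier in electronic energy above the complex of the two partners at ωB97M-V/def2-TZVP//B3LYP-D3(BJ)/def2-SVP in the gas phase. Beside it stands a 21.3 kcal/mol barrier in electronic energy above the complex of the two partners at B3LYP-D3(BJ)/def2-SVP in the gas phase. The blind forecast of 17.0 kcal/mol for the barrier in electronic energy above the complex of the two partners at B3LYP-D3(BJ)/def2-SVP in the gas phase proved 4.3 kcal/mol too low.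

Do the two forming bonds change together or one after the other? C4-C7 reaches half of its change at 42% of the stretch of the path in which the bonds change, and O2-C5 reaches half of its change at 66% of that stretch. The sequence: the blind forecast that C4-C7 would change before O2-C5 along the path holds: along the path C4-C7 changes before O2-C5.

As for the place of the saddle point, the blind forecast that the transition state would be central does not hold: at the transition state the two forming bonds stand, on average, at 38% of their change in bond order; under 40% counts as early and over 60% as late, so it is early; the per cent of the stretch measures something else, the place on the way. The blind forecast that the path would run in one stage holds: along the path the bonds change in one stage.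

Now look again at C4-C7 and O2-C5: at 98% of the stretch of the path in which the bonds change, the electronic energy at B3LYP-D3(BJ)/def2-SVP in the gas phase is 4.1 kcal/mol below the complex of the two partners, with C4-C7 at 1.55 Å (bond order 0.96), O2-C5 at 1.56 Å (0.81). From the point at 98% of that stretch the energy has 13.5 kcal/mol yet to fall to the minimum at the product end of the path. The step as a whole has a -17.6 kcal/mol reaction energy in electronic energy between the minima at the two ends of the path at B3LYP-D3(BJ)/def2-SVP in the gas phase.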